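`C[CH2:8][OH:6].COc1ccccc1[C:1](C(F)F)=[O:7]>>C[CH:8]=[O:6].COc1ccccc1[C@H:1](C(F)F)[OH:7]`

`C[CH2:8][OH:6].N#Cc1cccc([C:1](C(F)F)=[O:7])c1>>C[CH:8]=[O:6].N#Cc1cccc([C@@H:1](C(F)F)[OH:7])c1`

Read from left to right, both reactions drawn here are of one class: each is an uncatalysed transfer of two hydrogens from an alcohol to a carbonyl group.

The single change between the two structures is the aryl ring on C1: the 2-methoxyphenyl member carries a 2-methoxyphenyl ring there, and the 3-cyanophenyl member carries a 3-cyanophenyl ring. Each reaction starts from a ketone and ethanol. In the ketone, C1 is the carbonyl carbon, double-bonded to O7, and it also bears a difluoromethyl group. In the ethanol, C8 is the carbon that bears the hydroxyl oxygen O6; H6 sits on O6 and H8 sits on C8. In both members, H8-C1 and H6-O7 form, while H8-C8 and O6-H6 break. C8-O6 rises to a double bond, and C1-O7 drops to a single bond. The varied ring is bonded directly to C1, one of the atoms that takes up a new bond. The substituent on that ring stands on no reacting atom. In the 2-methoxyphenyl member, the methoxy group sits on the ring carbon right beside the point of attachment to C1. In the 3-cyanophenyl member, the cyano group sits two ring positions from that point. The products are acetaldehyde, formed from the ethanol, and a secondary alcohol, in which C1 bears the former H8, the hydroxyl oxygen O7, the difluoromethyl group and the aryl ring.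

Electronic energy and the level B3LYP-D3(BJ)/def2-SVP apply to every barrier here; no structure is optimised anew in the solvent model: the geometries are the gas-phase ones; either member's barrier starts from the separated molecules; a gap is called only where it is larger than 1.0 kcal/mol.

In the gas phase, the 2-methoxyphenyl member has a barrier of 15.9 kcal/mol and the 3-cyanophenyl member one of 17.3 kcal/mol: the two lie 1.4 kcal/mol apart, and the 2-methoxyphenyl member has the lower barrier.

The 2-methoxyphenyl member's barrier stands at 18.0 kcal/mol and the 3-cyanophenyl member's at 18.4 kcal/mol in a conductor-like polarizable continuum model of toluene: 0.4 kcal/mol apart, and so too close to call.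

Going from the gas phase to the conductor-like model of toluene, the barrier of the 2-methoxyphenyl member moves by +2.1 kcal/mol, that of the 3-cyanophenyl member by +1.1 kcal/mol; taken as the 3-cyanophenyl member's barrier less the 2-methoxyphenyl member's, the gap is +1.4 kcal/mol in the gas phase and +0.4 kcal/mol in the conductor-like model of toluene, a move of 1.0 kcal/mol.

Taking the counted pairs of the class together, 271 pairs of 267 reactions, the sizes of the moves have these medians: 1.4 kcal/mol for a barrier, 0.2 kcal/mol for a gap; for eight of ten gaps the move is 0.5 kcal/mol or less; of the 163 pairs whose gap is called in the gas phase, the order in the conductor-like model of toluene is the same in 144, the reverse in none and too close to call in 19; this pair is one of those counted.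

Turning to a further pair of the class, the gap in the gas phase stands for the gap in the conductor-like model of toluene, give or take 0.5 kcal/mol in eight cases of ten; a single barrier is another matter: its median move, 1.4 kcal/mol, is at least twice the gap's, 0.2 kcal/mol; the 0.5 kcal/mol comes from the spread of the gaps' moves and says nothing of the error of the continuum model.

The gap of this pair moves by 1.0 kcal/mol, which lies beyond the 0.5 kcal/mol that covers eight cases of ten; and the order that is called in the gas phase cannot be called in the conductor-like model of toluene.

How often such an estimate holds was counted on some computed cases of the class; for further cases it may hold less often.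

B3LYP-D3(BJ)/def2-SVP puts the gas-phase barriers too low: on the same geometries ωB97M-V/def2-TZVP gives 24.6 kcal/mol for the 2-methoxyphenyl member and 26.4 kcal/mol for the 3-cyanophenyl member.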